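A: The forecaster saw the structures, the bonds that change, the level and the medium, and it saw no number of the calculation.

B: Then show me the step it saw.

A: `c1(cc[c:1](OCc2cn(c3C(C=C(OC)C(=O)c32)=O)C)[cH:9][cH:2]1)[N+]([O-])=O.[CH3:8]>>C1=C(C(c2c(C1=O)n(cc2CO[C:1]1=CC=C([CH:2][C@@H:9]1[CH3:8])[N+]([O-])=O)C)=O)OC`

B: What does the drawing say?

A: In kind, the step is an attack of a small carbon radical on a carbon of a six-membered aromatic ring.

B: Which atoms are involved?

A: The methyl carbon is C8, and the new bond is C9-C8. On the ring, C9 lies between C1 and C2. The ether oxygen stands on C1, and the nitro group stands on the ring carbon next to C2. In the product, C9 bears C8 and a hydrogen, and C2 is drawn as the radical carbon. C9-C2 and C1-C9 each drop to a single bond. The rest of the substrate is drawn unchanged.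

B: How did the forecaster approach the barrier?

A: The forecaster reasoned that the main electronic cost would be the loss of the aromatic ring while C9 pyramidalizes. The forecaster assumed an electronic barrier like that of methyl addition to a simple arene. The forecaster reasoned that the nitro group would withdraw electron density from the ring, and that this would suit the slightly nucleophilic methyl radical and lower the barrier a little. The forecaster expected the joining of two separate species at standard state to cost translational and rotational entropy, which should add to the free energy barrier.

B: And the forming bond?

A: The forecaster reasoned that the step would be exothermic in enthalpy and that the transition state would be early. The forming C9-C8 bond should remain long there.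

B: Now the calculation.

A: Gas-phase free energy (1 atm, 298 K, low modes treated after Grimme) is meant, measured from the separate molecules. Both energies and geometries were produced by OrbMol v2 (a neural network potential).

B: How high is the step?

A: The calculation arrives at a barrier of 19.7 kcal/mol. The blind forecast of 15.0 kcal/mol for the barrier was 4.7 kcal/mol too low. The path started from one starting conformer.

B: And the balance between the two sides?

A: The step comes with a -3.4 kcal/mol reaction energy, between the separate, relaxed molecules of the two sides.

B: What do the two ring bonds look like?

A: One of them shows C9-C2 measuring 1.38 Å at the path's reactant end, a C9-C2 distance of 1.40 Å at the saddle and a C9-C2 distance of 1.50 Å at the product end. The other shows a C1-C9 separation of 1.40 Å at the reactant end, a C1-C9 distance of 1.42 Å in the transition state and a C1-C9 distance of 1.50 Å at the path's end.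

B: And the new bond?

A: The optimised structures have C9-C8 of length 1.54 Å at the product end of the path and a C9-C8 distance of 2.18 Å at the saddle. The guess of 2.30 Å for C9-C8 lay 0.12 Å too long. The potential was built to copy ωB97M-V with def2-TZVPD. The energy of the separated reactants was raised by four tenths of a kcal/mol, a shift fitted to DFT on similar steps.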